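`C[C:7](C)=[N+:9]=[N-:6].C[C:3]#[C:4]c1ccccn1`

Start with what is drawn. C7 carries two methyl groups and is bound to N9, with N6 at the far end of that chain. C3 carries one methyl group. C4 carries the pyridine ring. C3 and C4 share the triple bond. The step as drawn is `C[C:7](C)=[N+:9]=[N-:6].C[C:3]#[C:4]c1ccccn1>>C[C:7]1(C)[N:9]=[N:6][C:3](C)=[C:4]1c1ccccn1`. The step drawn here, read from left to right, is a 1,3-dipolar cycloaddition of a diazo compound to an alkyne.

I read off the changes. C7-C4 forms. N6-C3 forms. C7-N9 drops to a single bond, and C3-C4 drops to a double bond. The product holds a five-membered ring, and C7 is its carbon with both methyl groups.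

How high is the climb? The forecaster expected this addition to be reasonably easy. The two methyl groups on C7 should add cost at the carbon-carbon contact. The substituted ends of the alkyne should add to that cost. The forecaster reasoned that conjugation with the pyridine ring should lower the alkyne's acceptor orbital and pay part of it back.

Now the far end of the path. The forecaster reasoned that two new sigma bonds should release a great deal of energy. The quaternary carbon in the ring was expected to give some of that back. The forecaster thought conjugation between the new ring double bond and the pyridine ring would ease that loss.

I need numbers now. Here the level is ωB97M-V/def2-TZVP//B3LYP-D3(BJ)/def2-SVP in the gas phase, energies are told in electronic energy and a barrier is measured from the separated molecules, save where something else is named. The calculation gives a barrier of 11.4 kcal/mol at ωB97M-V/def2-TZVP//B3LYP-D3(BJ)/def2-SVP in the gas phase, in electronic energy, above the separated molecules. For the height of the climb, the blind forecast of 13.0 kcal/mol for the barrier in electronic energy above the separated molecules at ωB97M-V/def2-TZVP//B3LYP-D3(BJ)/def2-SVP in the gas phase came out 1.6 kcal/mol too high, which counts as a hit.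

Next I change the method and keep the structures. With the saddle point and the minima on both sides kept as optimised at B3LYP-D3(BJ)/def2-SVP, the barrier in electronic energy above the separated molecules in the gas phase comes to 7.4 kcal/mol at B3LYP-D3(BJ)/def2-SVP, 9.7 kcal/mol at M06-2X/6-31G(d), 10.0 kcal/mol at PBE0-D3(BJ)/def2-TZVP and 11.4 kcal/mol at ωB97M-V/def2-TZVP. I take the shifts one at a time. From B3LYP-D3(BJ)/def2-SVP to M06-2X/6-31G(d)//B3LYP-D3(BJ)/def2-SVP the barrier, counted from the separated molecules, rises by 2.3 kcal/mol; both barriers are in electronic energy in the gas phase. From B3LYP-D3(BJ)/def2-SVP to PBE0-D3(BJ)/def2-TZVP//B3LYP-D3(BJ)/def2-SVP the barrier, counted from the separated molecules, rises by 2.6 kcal/mol; both barriers are in electronic energy in the gas phase.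

Where does the step lead? The step shows a reaction energy of -56.2 kcal/mol at ωB97M-V/def2-TZVP//B3LYP-D3(BJ)/def2-SVP in the gas phase, in electronic energy, between the minima at the two ends of the path. I also get a reaction energy of -50.1 kcal/mol at B3LYP-D3(BJ)/def2-SVP in the gas phase, in electronic energy, between the minima at the two ends of the path. The calculation finds a reaction energy of -61.9 kcal/mol at ωB97M-V/def2-TZVP//B3LYP-D3(BJ)/def2-SVP in the gas phase, in electronic energy, between the separate, relaxed molecules of the two sides. The blind forecast of -41.0 kcal/mol for the reaction energy in electronic energy between the separate, relaxed molecules of the two sides at ωB97M-V/def2-TZVP//B3LYP-D3(BJ)/def2-SVP in the gas phase came out 20.9 kcal/mol too high.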